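The question: how high is the barrier of the step below, and how far does that number differ from one level of theory to another on the same structures?

Drawn as `C[Si](C)(C)/[CH:9]=[CH:7]/[CH2:5][O:1][C:6](C)=[NH:3]>>C[Si](C)(C)[C@@H:9]([NH:3][C:6](C)=[O:1])[CH:7]=[CH2:5]`, the reactant carries a trimethylsilyl group on C9, at one end of the C7-C9 double bond. The other end, C7, is joined to the methylene carbon C5, which holds O1. O1 sits on C6, and C6 carries a methyl group and the double bond to N3, a nitrogen with one hydrogen. In the product, C9 keeps the trimethylsilyl group and holds N3 and C7, while C7 is doubly bonded to the terminal carbon C5. So N3-C9 forms and O1-C5 breaks. C6-O1 rises to a double bond and N3-C6 drops to a single bond. C5-C7 rises to a double bond and C7-C9 drops to a single bond. The step drawn here, read from left to right, is a [3,3]-sigmatropic rearrangement of an allylic imidate to an amide (the Overman type).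

At the saddle point the reacting atoms N3, C6, O1, C5, C7 and C9 form a ring of six atoms, with a chair shape. The saddle point and the minima on both sides were optimised at B3LYP-D3(BJ)/def2-SVP, and every other level in this answer is a single point on those structures. What happens to the barrier on going to B3LYP-D3(BJ)/def2-TZVP? What happens at M06-2X/6-31G(d) and at ωB97X-D/def2-SVP? And how do the reaction energies read at each of them? Here the level is B3LYP-D3(BJ)/def2-SVP in the gas phase, energies are told in electronic energy and a barrier is measured from the reactant at its lowest located minimum, save where something else is named.

The basis set is the one thing that differs at the next level. From B3LYP-D3(BJ)/def2-SVP to B3LYP-D3(BJ)/def2-TZVP//B3LYP-D3(BJ)/def2-SVP the barrier, counted from the reactant at its lowest located minimum, moves by 0.3 kcal/mol: the two values count as about the same; both barriers are in electronic energy in the gas phase. Now another functional enters, with a basis set of its own. From B3LYP-D3(BJ)/def2-SVP to M06-2X/6-31G(d)//B3LYP-D3(BJ)/def2-SVP the barrier, counted from the reactant at its lowest located minimum, rises by 8.2 kcal/mol; both barriers are in electronic energy in the gas phase. A third functional comes next, on the basis set of the geometry's own level. From B3LYP-D3(BJ)/def2-SVP to ωB97X-D/def2-SVP//B3LYP-D3(BJ)/def2-SVP the barrier, counted from the reactant at its lowest located minimum, rises by 7.3 kcal/mol; both barriers are in electronic energy in the gas phase.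

The barriers themselves stand in the same order. The step has a barrier that comes to 34.8 kcal/mol in electronic energy above the reactant at its lowest located minimum at B3LYP-D3(BJ)/def2-SVP in the gas phase. Next comes a barrier that comes to 34.5 kcal/mol in electronic energy above the reactant at its lowest located minimum at B3LYP-D3(BJ)/def2-TZVP//B3LYP-D3(BJ)/def2-SVP in the gas phase. Then stands a barrier that comes to 43.0 kcal/mol in electronic energy above the reactant at its lowest located minimum at M06-2X/6-31G(d)//B3LYP-D3(BJ)/def2-SVP in the gas phase. The series closes with a barrier that comes to 42.1 kcal/mol in electronic energy above the reactant at its lowest located minimum at ωB97X-D/def2-SVP//B3LYP-D3(BJ)/def2-SVP in the gas phase.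

Now the reaction energies, level by level in that order. For the step as drawn, the calculation finds a reaction energy of -18.7 kcal/mol in electronic energy between the reactant and the product, each at its lowest located minimum at B3LYP-D3(BJ)/def2-SVP in the gas phase. Next comes a reaction energy of -16.1 kcal/mol in electronic energy between the reactant and the product, each at its lowest located minimum at B3LYP-D3(BJ)/def2-TZVP//B3LYP-D3(BJ)/def2-SVP in the gas phase. Then stands a reaction energy of -13.8 kcal/mol in electronic energy between the reactant and the product, each at its lowest located minimum at M06-2X/6-31G(d)//B3LYP-D3(BJ)/def2-SVP in the gas phase. The series closes with a reaction energy of -19.2 kcal/mol in electronic energy between the reactant and the product, each at its lowest located minimum at ωB97X-D/def2-SVP//B3LYP-D3(BJ)/def2-SVP in the gas phase.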